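Which bonds change in the step `[N-:7]=[N+:4]=[O:8].CC(=O)[C:6](C)=[CH2:1]>>CC(=O)[C@@:6]1(C)[N:7]=[N:4][O:8][CH2:1]1`, how far have they come at the transition state, and how high is the barrier?

C6 carries a methyl group and an acetyl group, and a double bond joins it to C1, a methylene end. N7 and O8 are the two ends of a three-atom chain with N4 in the middle. Partner A is `[N-:7]=[N+:4]=[O:8]`, which bears N4, N7 and O8, and partner B is `[CH2:1]=[C:6](C)C(C)=O`, which bears C1 and C6. As drawn, from left to right, this step is a 1,3-dipolar cycloaddition of nitrous oxide to an alkene.

O8-C1 forms and N7-C6 forms, so O8 goes to C1 and N7 goes to C6. C1-C6 drops to a single bond, and O8-N4 drops to a single bond. The product holds a ring of five atoms, with the acetyl and methyl groups both on C6. In what follows, the charges are IAO charges and the bond orders are of Wiberg's kind, in the IAO basis, at B3LYP-D3(BJ)/def2-SVP.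

From the structures, the forecaster reasoned that partner A would be an exceptionally sluggish reaction partner. It expected that bending its linear chain into the shape of the transition state would cost a great deal. It reasoned that bringing two molecules into one ordered geometry would add to the cost in free energy. The forecaster judged that the two substituents on C6 would keep N7-C6 longer and less developed. It thought C1 would carry the larger coefficient in the polarized double bond. It expected O8-C1, at the unsubstituted end, to be shorter and further along.

At the saddle point the calculation has a single imaginary frequency of 451i cm-1. The optimised structure has lengths of 1.99 Å for O8-C1 and 2.08 Å for N7-C6 at the transition state, on the way to O8-C1 measuring 1.44 Å at the product end of the path and N7-C6 measuring 1.48 Å. The blind forecast of 2.05 Å for O8-C1 at the transition state proved 0.06 Å too long, which counts as a hit. The forecast of 2.30 Å for N7-C6 proved 0.22 Å too long.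

How far have the new bonds come? The bond order of O8-C1 at the transition state, 0.39, and that of N7-C6, 0.38, are about the same, and the two forming bonds have made 41% of their change in bond order on average at the transition state. The double bonds of the drawing appear there as C1-C6 with a bond order of 1.43 and O8-N4 with a bond order of 1.38. The pair of new bonds has a synchronicity of 0.98 at the transition state. The path has a single stage, and the saddle point is central. The blind forecast that O8-C1 would be further along than N7-C6 at the transition state stays open: the calculation does not settle it.

Which partner gives electrons? Partner B has given up 0.13 e of charge at the transition state, and partner A has taken up 0.13 e of charge at the transition state. On the frontier orbitals, the gap from the HOMO of partner B to the LUMO of partner A at B3LYP-D3(BJ)/def2-SVP, 6.3 eV, is smaller than the gap from the HOMO of partner A to the LUMO of partner B at B3LYP-D3(BJ)/def2-SVP, 7.9 eV.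

How high, then, is the climb? Unless something else is named, an energy here is a free energy (low modes after Grimme, 1 atm) at ωB97M-V/def2-TZVP on geometries from B3LYP-D3(BJ)/def2-SVP in the gas phase and a barrier is counted from the separated molecules. The calculation arrives at a 41.5 kcal/mol barrier in free energy (low modes after Grimme, 1 atm) above the separated molecules at ωB97M-V/def2-TZVP//B3LYP-D3(BJ)/def2-SVP in the gas phase. The blind forecast of 34.0 kcal/mol for the barrier in free energy (low modes after Grimme, 1 atm) above the separated molecules at ωB97M-V/def2-TZVP//B3LYP-D3(BJ)/def2-SVP in the gas phase proved 7.5 kcal/mol too low.

What does it cost to bend each partner into shape? The electronic distortion energy of partner A at B3LYP-D3(BJ)/def2-SVP in the gas phase, 34.3 kcal/mol, is larger than that of partner B, 10.2 kcal/mol. The 34.3 kcal/mol of electronic energy to distort partner A, the 10.2 kcal/mol of electronic energy to distort partner B and the electronic interaction energy of -20.4 kcal/mol between them add up to the barrier of 24.1 kcal/mol in electronic energy above the separated molecules at B3LYP-D3(BJ)/def2-SVP in the gas phase.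

Where does the step end? It closes with a reaction energy of 4.8 kcal/mol in free energy (low modes after Grimme, 1 atm) between the separate, relaxed molecules of the two sides at ωB97M-V/def2-TZVP//B3LYP-D3(BJ)/def2-SVP in the gas phase.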